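Which bonds have to be made and broken in `N#CC[N:3]=[N+:2]=[N-:4].CC(C)C[CH:8]=[CH2:6]>>CC(C)C[C@@H:8]1[N:4]=[N:2][N:3](CC#N)[CH2:6]1`? As drawn, from left to right, this step is a 1,3-dipolar cycloaddition of an azide to an alkene. Take the two molecules one at a time, and you can answer from the drawing alone. The azide, `N#CC[N:3]=[N+:2]=[N-:4]`, holds a chain of three nitrogens: N3, N2 and N4. N3 carries a cyanomethyl group, which is a methylene bonded to the cyano group. N2 bears the formal plus charge and N4 the formal minus charge. The alkene, `CC(C)C[CH:8]=[CH2:6]`, has its double bond between C6 and C8. C6 is a methylene end with two hydrogens. C8 bears one hydrogen and a branched chain: a methylene bonded to a carbon that holds two methyl groups.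

What has to be made? Two bonds form: N3-C6 and N4-C8. And what has to be broken? Between the labelled atoms, no bond is lost as drawn. N3-N2 drops to a single bond, and C6-C8 drops to a single bond. Between N2 and N4 you draw a double bond on both sides of the arrow.

Which end of the azide is bonded to which end of the alkene? The nitrogen with the cyanomethyl group, N3, is bonded to the methylene end, C6. The terminal nitrogen, N4, is bonded to C8, the carbon with the branched chain.

What is new in the product, `CC(C)C[C@H:8]1[CH2:6][N:3](CC#N)[N:2]=[N:4]1`? It has a ring of three nitrogens and two carbons, and the drawing shows it with formal charges on none of its atoms. N3 now bears three single bonds, and C8 is drawn as a stereocentre with a defined configuration.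

Both barriers count from the separated molecules, at B3LYP-D3(BJ)/def2-SVP, with geometries and harmonic frequencies of that level, as ideal gases at 298.15 K and 1 atm each; in this class two molecules meet at the saddle point. From electronic to Gibbs free energy a barrier adds three changes: zero-point energy, thermal enthalpy, and entropy times minus the temperature. In electronic energy 11.7 kcal/mol, in free energy 25.8 kcal/mol: this reaction's correction comes to +14.1 kcal/mol. Two molecules become one unit at the saddle point, so free motion turns into vibration: the entropy term alone comes to +13.4 kcal/mol. 470 reactions of the class are counted: their median correction is +13.9 kcal/mol, and four of five run from +12.9 kcal/mol to +15.1 kcal/mol; here it lies inside that range. A margin of 1.2 kcal/mol around the electronic barrier plus 13.9 kcal/mol took in at least four in five of these reactions: keep it for a further reaction. For this reaction the sum is 25.6 kcal/mol, the computed barrier 25.8 kcal/mol: a gap of 0.2 kcal/mol, inside the margin.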